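Take `C1C[CH2:12][CH:11]=[CH:14][CH2:1]O1>>C1C[CH:12]=[CH:11][CH:14]=[CH:1]O1.[H][H]` and set beside it `N[O:7][C:6](=O)[CH:13](N)[CH:8]=O>>N[CH:13]=[C:6]=O.N[O:7][CH:8]=O`. Does the loss of a hydrogen molecule from a cyclic ether stand at the same distance in barrier from the splitting of an open-chain aminooxy ester into a ketene and a formyl ester in free energy and in electronic energy, and which one ends the higher?

I take no arrow on trust. Every atom gets checked against the drawing before anything else is said.

Start with the first reaction. Its reactant, `C1C[CH2:12][CH:11]=[CH:14][CH2:1]O1`, is a ring of seven atoms: one oxygen and six carbons. Walk round it. The oxygen is bonded to C1 on one side and to an unlabelled methylene group on the other. A second methylene group comes next, then C12, then C11, then C14, and C14 is bonded to C1, which completes the circuit. The one double bond of the reactant lies between C11 and C14. C1 and C12 are the saturated carbons that flank it, one on each side. Each carries two hydrogens, of which I name one: H1 on C1, H12 on C12. Count the bonds to hydrogen: two on each of the four saturated carbons, one on each of the two alkene carbons, ten in all, every one of them to carbon.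

What changes? C1-H1 breaks, C12-H12 breaks, and H1-H12 forms. The carbon frame answers along the three bonds in between: C1-C14 rises to a double bond, C14-C11 drops to a single bond, C11-C12 rises to a double bond. The reacting atoms H1, C1, C14, C11, C12 and H12 form a ring of six atoms at the saddle point. At the end stand `C1C[CH:12]=[CH:11][CH:14]=[CH:1]O1`, the same seven-membered ring now with two double bonds and one single bond between them, and `[H][H]`, a hydrogen molecule that was nowhere in the reactant. One of the new double bonds starts at C1, the carbon attached to the oxygen. Every link between heavy atoms is still in place, and the ring stays whole.

Now the second reaction. Its reactant, `N[O:7][C:6](=O)[CH:13](N)[CH:8]=O`, is an open chain. C6 is a carbonyl carbon; on one side it holds O7, which in turn carries an amino group, and on the other side it holds C13. C13 bears an amino group, one hydrogen and the formyl carbon C8, which has its own doubly bonded oxygen and one hydrogen. Count again: two bonds to hydrogen on each of the two nitrogens, one on C13, one on C8, six in all, four to nitrogen and two to carbon.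

C8-O7 forms, C13-C8 breaks, C6-O7 breaks, and C13-C6 rises to a double bond. The reacting atoms C8, O7, C6 and C13 form a ring of four atoms at the saddle point. In effect the formyl group and the aminooxy group, each attached at the start to the two-carbon unit of C6 and C13, leave joined to each other. The products are `N[CH:13]=[C:6]=O`, a ketene with an amino group on C13, and `N[O:7][CH:8]=O`, in which O7 sits on the formyl carbon C8. Each hydrogen ends on the atom where it started.

Set side by side, the drawings have several things in common: one molecule goes in, two come out, an oxygen is bonded to one of the reacting carbons, and a new carbon-carbon double bond appears. They part in much else. One reactant is a ring, the other a chain. One holds carbon, hydrogen and a single oxygen; the other adds two nitrogens and two further oxygens. In one the heavy-atom frame survives and hydrogens depart; in the other the frame is cut between two carbons and one carbon-oxygen bond is exchanged for another. Read off the drawings, in the first reaction a hydrogen is among the atoms whose bonds form or break, in the second reaction none is; both start from one molecule and end as more than one.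

Drawings settle which bonds change. Before any figure is accepted, its origin has to be on the page.

Each barrier is counted from the minimum at the reactant end of the path; all stand at ωB97M-V/def2-TZVP on geometries from B3LYP-D3(BJ)/def2-SVP in the gas phase. A frequency calculation at B3LYP-D3(BJ)/def2-SVP gives the zero-point and thermal terms; the temperature is 298.15 K. The barrier of the first reaction, kind by kind, in kcal/mol: 63.9 (electronic energy), 59.3 (with zero-point energy), 58.7 (enthalpy), 59.9 (free energy, harmonic, 1 atm), 59.9 (free energy, low modes after Grimme, 1 M). From electronic energy to free energy, the second reaction's barrier in kcal/mol reads 63.9 (electronic energy), 61.9 (zero-point energy added), 61.7 (enthalpy), 62.7 (free energy, harmonic, 1 atm), 62.4 (free energy, low modes after Grimme, 1 M). From 1 atm to 1 M neither free-energy barrier moves: in each reaction one species becomes one saddle point. What is left of the last step once the standard state is set aside, 0.0 in the first reaction and -0.3 kcal/mol in the second, is the low modes' treatment after Grimme.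

Back to the ring ether and the open chain: the two barriers, within 1.0 kcal/mol of each other in electronic energy, lie 2.5 kcal/mol apart in free energy (low modes after Grimme, 1 M), the second reaction's the higher. Hydrogen leaves in one drawing and stays bonded in the other, and adding zero-point energy moves the first reaction's barrier by -4.6 and the second reaction's by -2.0 kcal/mol: the first reaction's step is the lower by 2.6 kcal/mol. C1-H1 breaks and C12-H12 breaks in the ring ether, and above 2,500 cm-1 the first reaction has ten modes in the reactant and eight at the saddle point, the second six and six; in both the first count equals the number of bonds to hydrogen atoms; in the first reaction two bonds to hydrogen break, C1-H1 and C12-H12, and two such modes are missing at the saddle point; in the second reaction none breaks and none is missing. Ten bonds to hydrogen were counted on one reactant and six on the other, and the first reaction's zero-point step has -8.2 from the modes above 2,500 cm-1 and +3.6 kcal/mol from all other modes together, the second's +0.4 and -2.4 kcal/mol: the part of the modes above 2,500 cm-1 is the lower in the first reaction, by 8.6 kcal/mol. In the pair drawn at the top, as in 78 of 100 pairs of this kind, the reaction with a hydrogen among the atoms whose bonds form or break has the lower zero-point step. The modes above 2,500 cm-1 are the stretches of the bonds to hydrogen; in the first reaction the two bonds to hydrogen that break have no such stretch at the saddle point, and these stretches' zero-point energy comes off the barrier. For the ring ether and its departing hydrogen molecule, -4.6 kcal/mol is the first reaction's zero-point step; the 184 reactions from one molecule, where two hydrogens leave carbon as a hydrogen molecule, have a median of -6.3, with the first tenth at -7.2 and the last at -5.0 kcal/mol: it lies above the last. With the open chain and its formyl group handed across to oxygen, the second reaction's zero-point step, -2.0 kcal/mol, lies between the first and the last tenth of the 2,894 reactions from one molecule with no hydrogen among the atoms whose bonds form or break, whose changing bonds close a ring of four: median -1.9, first and last tenth -3.3 and -0.8 kcal/mol.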